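`CC(C)[NH+:4](C(C)C)[BH3-:1].O=[C:6]=[O:7]`

Two isopropyl groups sit on the nitrogen N4, which also bears the hydrogen H4 and is bonded to the boron B1. As drawn, N4 carries a formal plus charge and B1 a formal minus charge. B1 holds three hydrogens, and one of them is named H1. The other molecule is carbon dioxide, with the central carbon C6 and the oxygen O7 among its atoms.

The step as drawn is `CC(C)[NH+:4](C(C)C)[BH3-:1].O=[C:6]=[O:7]>>CC(C)[N:4](C(C)C)[BH2:1].O=[CH:6][OH:7]`.

The step drawn here, read from left to right, is a transfer of two hydrogens from an amine borane to carbon dioxide.

Which bonds must change? Two bonds form, H4-O7 and H1-C6, and two break, H4-N4 and B1-H1. C6-O7 drops to a single bond. The two hydrogens leave neighbouring atoms, and they arrive on neighbouring atoms.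

Where was the path located? The saddle point and the minima on both sides were optimised at B3LYP-D3(BJ)/def2-SVP in the gas phase, and every other level here is a single point on these structures. Two questions stay open. How high is the barrier at each level, and what energy lies between the two sides of the step?

Unless something else is named, an energy here is an electronic energy at B3LYP-D3(BJ)/def2-SVP in the gas phase, and a barrier is counted from the separated molecules. For the optimised saddle point, the calculation gives a barrier in electronic energy above the separated molecules at B3LYP-D3(BJ)/def2-SVP in the gas phase that comes to 14.6 kcal/mol. The first single point yields a barrier in electronic energy above the separated molecules at B3LYP-D3(BJ)/6-31G(d)//B3LYP-D3(BJ)/def2-SVP in the gas phase that comes to 17.3 kcal/mol. The second, with another basis set, yields a barrier in electronic energy above the separated molecules at B3LYP-D3(BJ)/def2-TZVP//B3LYP-D3(BJ)/def2-SVP in the gas phase that comes to 18.9 kcal/mol. The third, with another functional on the original basis set, yields a barrier in electronic energy above the separated molecules at ωB97X-D/def2-SVP//B3LYP-D3(BJ)/def2-SVP in the gas phase that comes to 18.1 kcal/mol.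

Now the two sides of the step, each taken as separate molecules. The optimising level gives a reaction energy in electronic energy between the separate, relaxed molecules of the two sides at B3LYP-D3(BJ)/def2-SVP in the gas phase that comes to -0.5 kcal/mol. The first single point gives a reaction energy in electronic energy between the separate, relaxed molecules of the two sides at B3LYP-D3(BJ)/6-31G(d)//B3LYP-D3(BJ)/def2-SVP in the gas phase that comes to 0.3 kcal/mol. From the second comes a reaction energy in electronic energy between the separate, relaxed molecules of the two sides at B3LYP-D3(BJ)/def2-TZVP//B3LYP-D3(BJ)/def2-SVP in the gas phase that comes to 0.3 kcal/mol. From the third comes a reaction energy in electronic energy between the separate, relaxed molecules of the two sides at ωB97X-D/def2-SVP//B3LYP-D3(BJ)/def2-SVP in the gas phase that comes to -0.1 kcal/mol.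

How far does each barrier stand from the one at the optimising level? For the first single point, going from B3LYP-D3(BJ)/def2-SVP to B3LYP-D3(BJ)/6-31G(d)//B3LYP-D3(BJ)/def2-SVP, in electronic energy in the gas phase, raises the barrier, counted from the separated molecules, by 2.7 kcal/mol. For the second, going from B3LYP-D3(BJ)/def2-SVP to B3LYP-D3(BJ)/def2-TZVP//B3LYP-D3(BJ)/def2-SVP, in electronic energy in the gas phase, raises the barrier, counted from the separated molecules, by 4.3 kcal/mol. For the third, going from B3LYP-D3(BJ)/def2-SVP to ωB97X-D/def2-SVP//B3LYP-D3(BJ)/def2-SVP, in electronic energy in the gas phase, raises the barrier, counted from the separated molecules, by 3.5 kcal/mol.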